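Start with what sits around the reacting carbons. The diene `Cl[C:8]1=[CH:2]CC[CH:6]=[CH:5]1` is a six-membered ring whose four unsaturated carbons run C2, C8, C5, C6; the chlorine stands on C8, next to the terminus C2, and a chain of two methylene groups joins C2 to C6. The alkyne `N#C[C:1]#[C:7]C#N` carries a cyano group on C1 and another on C7. To reach `N#C[C:1]1=[C:7](C#N)[C@H:6]2[CH:5]=[C:8](Cl)[C@@H:2]1CC2`, C2-C1 forms and C6-C7 forms. C2-C8 drops to a single bond, C5-C6 drops to a single bond, C8-C5 rises to a double bond, and the C1-C7 triple bond is drawn double in the product. At the transition state the reacting atoms make a ring of six.

The forecaster reasoned that the ring keeps the diene ready to react and that this should spare a cost that open-chain dienes pay. It thought the chlorine would do little to the barrier either way. The forecaster judged the two cyano groups to be decisive, and it expected a strongly accepting alkyne to pair well with the diene and to give an easy thermal cycloaddition. For the reaction energy, the forecaster expected a large release from trading pi bonds for two new single bonds, and it thought the bicyclic frame would take some of that back.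

Before any energy, the convention: barriers are counted from the separated molecules; unless something else is named they are given in electronic energy, in the gas phase, at ωB97M-V/def2-TZVP//B3LYP-D3(BJ)/def2-SVP. For this saddle point the calculation gives a 14.8 kcal/mol barrier in electronic energy above the separated molecules at ωB97M-V/def2-TZVP//B3LYP-D3(BJ)/def2-SVP in the gas phase. On the height of the climb, the blind forecast of 13.0 kcal/mol for the barrier in electronic energy above the separated molecules at ωB97M-V/def2-TZVP//B3LYP-D3(BJ)/def2-SVP in the gas phase was 1.8 kcal/mol too low, which counts as a hit. The blind forecast of -47.0 kcal/mol for the reaction energy in electronic energy between the separate, relaxed molecules of the two sides at ωB97M-V/def2-TZVP//B3LYP-D3(BJ)/def2-SVP in the gas phase was 12.6 kcal/mol too high.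

The same saddle point carries other numbers once the kind of energy changes. With vibrations at their lowest level counted in, going from electronic energy to electronic energy with zero-point energy at B3LYP-D3(BJ)/def2-SVP in the gas phase moves the barrier, counted from the separated molecules, by 0.9 kcal/mol, which counts as about the same. The enthalpy of activation is the heat content of the transition state minus that of the starting molecules, thermal energy included. For that quantity, going from electronic energy to enthalpy at B3LYP-D3(BJ)/def2-SVP in the gas phase moves the barrier, counted from the separated molecules, by 0.5 kcal/mol, which counts as about the same. Next in line stands a 26.6 kcal/mol barrier in free energy (harmonic, 1 atm) above the separated molecules at ωB97M-V/def2-TZVP//B3LYP-D3(BJ)/def2-SVP in the gas phase. Treating the soft vibrations differently leads to a 27.3 kcal/mol barrier in free energy (low modes after Grimme, 1 atm) above the separated molecules at ωB97M-V/def2-TZVP//B3LYP-D3(BJ)/def2-SVP in the gas phase. Changing the standard state as well leaves a 25.4 kcal/mol barrier in free energy (low modes after Grimme, 1 M) above the separated molecules at ωB97M-V/def2-TZVP//B3LYP-D3(BJ)/def2-SVP in the gas phase.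

Now the method: with the saddle point and the minima on both sides kept as optimised at B3LYP-D3(BJ)/def2-SVP, the barrier in electronic energy above the separated molecules in the gas phase comes to 9.5 kcal/mol at B3LYP-D3(BJ)/def2-SVP, 13.0 kcal/mol at M06-2X/6-31G(d), 15.2 kcal/mol at ωB97X-D/6-311+G(d,p), 16.5 kcal/mol at ωB97X-D/def2-TZVP and 14.8 kcal/mol at ωB97M-V/def2-TZVP. Last, the surroundings. For the polar solvent, going from the gas phase to the SMD (solvation model based on density) continuum model of acetonitrile at B3LYP-D3(BJ)/def2-SVP, in electronic energy, lowers the barrier, counted from the separated molecules, by 2.2 kcal/mol. For the hydrocarbon solvent, going from the gas phase to the SMD (solvation model based on density) continuum model of toluene at B3LYP-D3(BJ)/def2-SVP, in electronic energy, moves the barrier, counted from the separated molecules, by 0.0 kcal/mol, which counts as about the same.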